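`C[Si](C)(C)[C:4]1=[CH:2][CH:3]=[CH:5][CH2:6][S:9]1>>C[Si](C)(C)[C:4](/[CH:2]=[CH:3]\[CH:5]=[CH2:6])=[S:9]`

`COC(=O)[C:4]1=[CH:2][CH:3]=[CH:5][CH2:6][S:9]1>>COC(=O)[C:4](/[CH:2]=[CH:3]\[CH:5]=[CH2:6])=[S:9]`

As drawn, from left to right, either reaction is a six-electron ring opening of a 2H-thiopyran, in which the bond from sulfur to the saturated ring carbon breaks, to an open-chain thiocarbonyl compound with a cis middle double bond.

The two reactions differ at one position: C4 bears a trimethylsilyl group in the trimethylsilyl member and a methoxycarbonyl group in the methoxycarbonyl member. Each reactant is a six-membered ring of S9, C4, C2, C3, C5 and C6, with double bonds between C4 and C2 and between C3 and C5, and with C6 as a methylene carbon bonded to sulfur. The group is attached through silicon, which carries three methyl groups, in the trimethylsilyl member, and through a carbonyl carbon, which carries a methoxy group, in the methoxycarbonyl member. In both reactions S9-C6 breaks and no bond forms. Around the chain of atoms, S9-C4 rises to a double bond, C2-C4 drops to a single bond, C3-C2 rises to a double bond, C5-C3 drops to a single bond, and C6-C5 rises to a double bond. The changed group therefore sits on an atom directly bonded to S9, one end of the breaking bond, and its own bond to C4 stays intact. Each product is an open chain: C4 holds the group and a double bond to S9, and the carbon chain ends in a methylene at C6.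

Gaps of 1.0 kcal/mol or less are left uncalled; one set of geometries, from B3LYP-D3(BJ)/def2-SVP, serves both kinds of energy, and the harmonic frequencies come from there too; a barrier means, for both members, the height above the reactant at its lowest located minimum; the level B3LYP-D3(BJ)/def2-SVP and the gas phase apply to every barrier here; a zero-point-corrected energy holds the electronic energy and the zero-point energy of the harmonic vibrations.

In electronic energy, the trimethylsilyl member has a barrier of 25.0 kcal/mol and the methoxycarbonyl member one of 28.5 kcal/mol: the two lie 3.5 kcal/mol apart, and the trimethylsilyl member has the lower barrier.

In the zero-point-corrected energy the calculation gives 23.8 kcal/mol for the trimethylsilyl member and 27.1 kcal/mol for the methoxycarbonyl member; the gap is 3.3 kcal/mol, and the lower barrier is the trimethylsilyl member's.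

The change from electronic energy to the zero-point-corrected energy moves the trimethylsilyl member's barrier by -1.2 kcal/mol and the methoxycarbonyl member's by -1.4 kcal/mol: the gap (the methoxycarbonyl member's barrier less the trimethylsilyl member's) goes from +3.5 kcal/mol to +3.3 kcal/mol and so moves by 0.2 kcal/mol.

Across 263 counted pairs of 242 reactions in this class, the same change of the kind of energy moves a barrier by 1.3 kcal/mol in the median and a pair's gap by 0.1 kcal/mol, sizes without sign; eight of ten gaps move by 0.2 kcal/mol or less; among the 160 pairs with a called gap in electronic energy the order is the same in the zero-point-corrected energy for 158, the other way round for none and too close to call for 2; the count takes in this pair too.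

Where a further pair of the class comes in, the estimate of the gap in the zero-point-corrected energy is the gap in electronic energy, to within 0.2 kcal/mol in eight cases of ten; a single barrier is another matter: its median move, 1.3 kcal/mol, is at least twice the gap's, 0.1 kcal/mol; how true the harmonic treatment is lies outside these numbers.

For this pair the gap's move is 0.2 kcal/mol: within the 0.2 kcal/mol that covers eight cases of ten; the pair's order holds: the trimethylsilyl member has the lower barrier in electronic energy and in the zero-point-corrected energy.

How often such an estimate holds was counted on some computed cases of the class; for further cases it may hold less often.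

The electronic barriers are better taken from ωB97M-V/def2-TZVP, which on the same geometries gives 32.9 kcal/mol for the trimethylsilyl member and 35.8 kcal/mol for the methoxycarbonyl member.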